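`COC(OC)[C@H:3]1[CH:7]=[N:2][CH2:8]1`

The question is what barrier and what reaction energy belong to the step below, and how far these numbers differ from level to level.

The reactant's ring holds four atoms: C3, C7, N2 and C8. C3 carries one hydrogen and, outside the ring, a carbon that bears two methoxy groups. That carbon is no reacting atom, and it stands next to the ring at C3 alone. C7, the neighbour of C3, carries one hydrogen and is joined to N2 by a double bond. N2 has only its two ring neighbours, and C8 is a methylene group between N2 and C3.

The step as drawn is `COC(OC)[C@H:3]1[CH:7]=[N:2][CH2:8]1>>COC(OC)/[CH:3]=[CH:7]/[N:2]=[CH2:8]`.

Reading the two sides against each other, C3-C8 breaks and the ring is lost. C3-C7 rises to a double bond, N2-C8 rises to a double bond, and C7-N2 drops to a single bond. The product is an open chain running from C3 through C7 and N2 to C8, where a methylene end remains. The carbon with the two methoxy groups stays on C3.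

The step drawn here, read from left to right, is a four-electron ring opening of a 1-azetine.

The saddle point and the minima on both sides were optimised at B3LYP-D3(BJ)/def2-SVP in gas phase, and every other level here is a single point on those structures. Three questions remain open. How high is the barrier at the geometry's own level? What do the single points give for this saddle point? How far does each of them stand from the geometry's own level?

For the energies, energies are given in electronic energy at B3LYP-D3(BJ)/def2-SVP in the gas phase, unless something else is named, and a barrier is counted from the reactant at its lowest located minimum. The reference number for this step is a barrier in electronic energy above the reactant at its lowest located minimum at B3LYP-D3(BJ)/def2-SVP in the gas phase that comes to 33.3 kcal/mol. Taking the single points one at a time, the calculation yields a barrier in electronic energy above the reactant at its lowest located minimum at M06-2X/def2-TZVP//B3LYP-D3(BJ)/def2-SVP in the gas phase that comes to 35.8 kcal/mol. With the basis set held and the method changed, the next single point has a barrier in electronic energy above the reactant at its lowest located minimum at ωB97X-D/def2-TZVP//B3LYP-D3(BJ)/def2-SVP in the gas phase that comes to 36.7 kcal/mol. Keeping that method and changing the basis set leads to a barrier in electronic energy above the reactant at its lowest located minimum at ωB97X-D/6-311+G(d,p)//B3LYP-D3(BJ)/def2-SVP in the gas phase that comes to 36.8 kcal/mol.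

Now the two ends of the step, product against reactant. The geometry's own level has a reaction energy in electronic energy between the separate, relaxed molecules of the two sides at B3LYP-D3(BJ)/def2-SVP in the gas phase that comes to -6.9 kcal/mol. The single points, in the same order, begin with a reaction energy in electronic energy between the separate, relaxed molecules of the two sides at M06-2X/def2-TZVP//B3LYP-D3(BJ)/def2-SVP in the gas phase that comes to -4.5 kcal/mol. The next entry is a reaction energy in electronic energy between the separate, relaxed molecules of the two sides at ωB97X-D/def2-TZVP//B3LYP-D3(BJ)/def2-SVP in the gas phase that comes to -2.7 kcal/mol. The last of the three has a reaction energy in electronic energy between the separate, relaxed molecules of the two sides at ωB97X-D/6-311+G(d,p)//B3LYP-D3(BJ)/def2-SVP in the gas phase that comes to -2.1 kcal/mol.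

There remains the distance of each single point from the reference barrier, taken in that order of levels. Set against B3LYP-D3(BJ)/def2-SVP, M06-2X/def2-TZVP//B3LYP-D3(BJ)/def2-SVP raises the barrier, counted from the reactant at its lowest located minimum, by 2.4 kcal/mol, both in electronic energy in the gas phase. For the second level, set against B3LYP-D3(BJ)/def2-SVP, ωB97X-D/def2-TZVP//B3LYP-D3(BJ)/def2-SVP raises the barrier, counted from the reactant at its lowest located minimum, by 3.4 kcal/mol, both in electronic energy in the gas phase. For the third, set against B3LYP-D3(BJ)/def2-SVP, ωB97X-D/6-311+G(d,p)//B3LYP-D3(BJ)/def2-SVP raises the barrier, counted from the reactant at its lowest located minimum, by 3.4 kcal/mol, both in electronic energy in the gas phase.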